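Two bonds have to be made in `O=C1CC[N+:1](=[CH2:8])[N-:9]1.FC(F)C[C:5]#[CH:4]>>O=C1CC[N:1]2[CH2:8][C:5](CC(F)F)=[CH:4][N:9]12`: C8-C5 and N9-C4. Neither exists on the left. There, C8 is a methylene end doubly bonded to N1, and C5 and C4 are the two ends of a triple bond. N1 carries the formal positive charge and N9, joined to the carbonyl carbon of the five-membered ring, carries the formal negative charge. C5 bears the difluoroethyl group and C4 bears hydrogen. As the new bonds form, C8-N1 drops to a single bond. C5-C4 is a triple bond in `[CH:4]#[C:5]CC(F)F` and a double bond in `O=C1CC[N:1]2[CH2:8][C:5](CC(F)F)=[CH:4][N:9]12`. The product has a second five-membered ring, made of N1, C8, C5, C4 and N9.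

The step drawn here, read from left to right, is a 1,3-dipolar cycloaddition of an azomethine imine to an alkyne.

The saddle point of this step and the minima on both sides were optimised at B3LYP-D3(BJ)/def2-SVP, and every other level in this discussion is a single point on those geometries. Three questions are open for this one saddle point. How high does it stand above the separated molecules at each level? What reaction energy does each level assign to the step? By how much does each single-point barrier differ from the barrier at the level of the geometry?

Here the level is B3LYP-D3(BJ)/def2-SVP in the gas phase, energies are told in electronic energy and a barrier is measured from the separated molecules, save where something else is named. As the reference, the step has a barrier that comes to 4.3 kcal/mol in electronic energy above the separated molecules at B3LYP-D3(BJ)/def2-SVP in the gas phase. The first of the two single points yields a barrier that comes to 5.7 kcal/mol in electronic energy above the separated molecules at M06-2X/6-31G(d)//B3LYP-D3(BJ)/def2-SVP in the gas phase. The second single point returns a barrier that comes to 6.6 kcal/mol in electronic energy above the separated molecules at ωB97X-D/def2-SVP//B3LYP-D3(BJ)/def2-SVP in the gas phase.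

Now the two ends of the step, the reactants on one side and the bicyclic product on the other. The calculation assigns the step a -62.2 kcal/mol reaction energy in electronic energy between the separate, relaxed molecules of the two sides at B3LYP-D3(BJ)/def2-SVP in the gas phase. In the same order of levels, next comes a -63.6 kcal/mol reaction energy in electronic energy between the separate, relaxed molecules of the two sides at M06-2X/6-31G(d)//B3LYP-D3(BJ)/def2-SVP in the gas phase. The third value is a -68.9 kcal/mol reaction energy in electronic energy between the separate, relaxed molecules of the two sides at ωB97X-D/def2-SVP//B3LYP-D3(BJ)/def2-SVP in the gas phase.

What remains is the third question, taken in the same order and for the barrier alone. With B3LYP-D3(BJ)/def2-SVP as the reference, M06-2X/6-31G(d)//B3LYP-D3(BJ)/def2-SVP gives a barrier, counted from the separated molecules, that is 1.4 kcal/mol higher, in electronic energy in the gas phase. For the second single point, with B3LYP-D3(BJ)/def2-SVP as the reference, ωB97X-D/def2-SVP//B3LYP-D3(BJ)/def2-SVP gives a barrier, counted from the separated molecules, that is 2.3 kcal/mol higher, in electronic energy in the gas phase. Outside that comparison, ωB97M-V/def2-TZVP, which benchmarks usually find more accurate, gives this step a barrier of 9.4 kcal/mol and a reaction energy of -59.4 kcal/mol on the same geometries.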